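In `C1CC1[NH2+:3][BH3-:9].C/[CH:7]=[N:5]/C>>C1CC1[NH:3][BH2:9].C[CH2:7][NH:5]C` the bonds to be made are H3-N5 and H9-C7, and the bonds to be broken are H3-N3 and B9-H9. As drawn, from left to right, this step is a transfer of two hydrogens from an amine borane to an imine. The amine borane `[BH3-:9][NH2+:3]C1CC1` joins boron B9 to nitrogen N3. N3 carries H3, a second hydrogen and a three-membered carbon ring, and it bears a formal positive charge; B9 carries H9 and two further hydrogens, and it bears a formal negative charge. The imine `C/[CH:7]=[N:5]/C` has a methyl group and one hydrogen on C7 and a methyl group on N5. H3 passes from N3 to N5, and H9 passes from B9 to C7, while C7-N5 drops to a single bond. Neither formal charge remains in `[BH2:9][NH:3]C1CC1`, in which N3 bears one hydrogen and B9 bears two. The other product, `C[CH2:7][NH:5]C`, has an N-H bond at N5 and a methylene carbon at C7. The structures are the gas-phase ones throughout, and a solvent model is laid on them in single-point calculations; the zero of every barrier is the separated molecules; one level serves throughout, B3LYP-D3(BJ)/def2-SVP, and the energies are electronic. For this step a barrier of 7.4 kcal/mol in the gas phase stands beside one of 10.8 kcal/mol in a conductor-like polarizable continuum model of toluene, and the shift is +3.4 kcal/mol. Among the steps counted for the class, 117 in all, the median shift of the barrier is +5.2 kcal/mol; eight of ten lie between +3.7 kcal/mol and +6.1 kcal/mol; this step belongs to those counted and lies below that span. With a further step of the class in view, the class's rule gives that step's barrier in the conductor-like model of toluene as the one in the gas phase plus 5.2 kcal/mol, plus or minus 1.5 kcal/mol, the farthest that the span runs from its median; the margin tells how well the one medium's barrier can stand in for the other's, nothing on the continuum model's accuracy. With this step's own numbers the rule reads 7.4 kcal/mol plus 5.2 kcal/mol, or 12.6 kcal/mol, and the calculation in the conductor-like model of toluene has 10.8 kcal/mol; the gap, 1.8 kcal/mol, lies outside the margin; without the 5.2 kcal/mol of the rule the gap is 3.4 kcal/mol. This step's gas-phase barrier is better taken from ωB97M-V/def2-TZVP, which on the same geometries gives 14.9 kcal/mol.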